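You have one molecule in front of you, and the groups on and next to its reacting atoms can be read straight off the drawing: `C/[C:8](O)=[C:5](/N)N[C:2](N)=[O:4]>>C[C:8]1(O)[O:4][C:2]2(N)N[C:5]21N`. The steps of one class all share one pattern of changing bonds between the same elements; in this step a carbon-carbon bond forms, a carbon-oxygen bond forms, a carbon-carbon double bond becomes a single bond and a carbon-oxygen double bond becomes a single bond; the members are steps that start from one molecule, taken from a public data set and computed anew. In the steps of one class the same bonds change and the same ones share an atom; the members have at most 9 non-hydrogen atoms. What is the starting molecule? It is an open-chain urea: C2 carries O4 by a double bond, an amino group and a nitrogen that bridges to C5. What sits at the other end of that bridge? C5 bears an amino group as well as the bridging nitrogen, and it is doubly bonded to C8. And C8? It bears a methyl group and a hydroxyl group. Now the bonds, as you read them from the two sides of the arrow. C2-C5 forms. C8-O4 forms. C5-C8 drops to a single bond, and C2-O4 drops to a single bond. What is new in the product? It is a fused bicycle, and C2-C5 is the shared edge of its two rings: a three-membered ring closed through the bridging nitrogen, and a four-membered ring of C2, O4, C8 and C5. O4 is now a ring ether oxygen between C2 and C8. C2 and C5 each bear an amino group and the ring nitrogen, and C8 bears its methyl and hydroxyl groups on a saturated ring carbon. The two barriers are taken from the minimum at the reactant end of the path; one level serves throughout, B3LYP-D3(BJ)/def2-SVP in the gas phase, for geometries and harmonic frequencies too; in this class one molecule passes through the saddle point. The zero-point energy is the vibrational energy left at absolute zero; the saddle point's share less the starting point's is added to the electronic barrier. This step has an electronic barrier of 81.7 kcal/mol; with zero-point energy it stands at 80.8 kcal/mol: a correction of -0.9 kcal/mol. Four in five of 107 counted steps of the class show a correction from -2.5 kcal/mol to -1.0 kcal/mol, median -1.6 kcal/mol; this step's correction lies over that range. An estimate for a further step of the class: its electronic barrier with 1.6 kcal/mol taken off, give or take 0.9 kcal/mol; at least four counted steps in five bear that out. Applied here the rule yields 80.1 kcal/mol, the calculation 80.8 kcal/mol; that leaves 0.7 kcal/mol, which is inside the margin; the margin is the greater distance from the median to an end of the range, so a step past the end nearer the median may still fall inside it.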